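`CO[c:2]1[cH:1][cH:7]c(=O)o[cH:8]1.CO[C:5]#[CH:6]>>CO[C:2]1=[CH:1][C@H:7]2C(=O)O[C@@H:8]1[C:5](OC)=[CH:6]2`

`CO[c:2]1[cH:1][cH:7]c(=O)o[cH:8]1.c1csc([C:5]#[CH:6])c1>>CO[C:2]1=[CH:1][C@H:7]2C(=O)O[C@@H:8]1[C:5](c1cccs1)=[CH:6]2`

Read from left to right, both reactions drawn here are of one class: each is a Diels-Alder reaction of a 2-pyrone with an alkyne.

The single change between the two structures lies in the alkyne: the methoxy member carries a methoxy group on C5, and the 2-thienyl member carries a 2-thienyl group on that atom. The 2-thienyl group is a five-membered ring of four carbons and one sulfur, attached through a carbon next to the sulfur. In each alkyne, C5 is triple-bonded to C6, and C6 bears a hydrogen. The other partner is one molecule in both reactions: a pyrone, a six-membered unsaturated lactone. Its ring runs from C2 through C1, C7, the carbonyl carbon, the ring oxygen and C8 back to C2; a methoxy group sits on C2, and C1, C7 and C8 each bear a hydrogen. The diene of this ring ends at C7 and C8. Two bonds form, C7-C6 and C8-C5, and no bond is drawn as breaking. C7-C1 and C2-C8 drop to single bonds, C1-C2 rises to a double bond, and C6-C5 drops to a double bond. The changed group stands directly on C5, an atom that gains a bond. Each product is a bicyclic lactone with C7 and C8 as bridgeheads. Three two-atom bridges link them: C1 with C2, C6 with C5, and the carbonyl carbon with the ring oxygen.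

Gaps of 1.0 kcal/mol or less are left uncalled; the numbers compared are electronic energies at B3LYP-D3(BJ)/def2-SVP; both media are asked on one set of geometries, optimised in the gas phase; either member's barrier starts from the separated molecules. In the gas phase the calculation gives 15.7 kcal/mol for the methoxy member and 17.6 kcal/mol for the 2-thienyl member: the methoxy member has the lower one, by 1.9 kcal/mol. In a conductor-like polarizable continuum model of acetonitrile the barrier is 17.5 kcal/mol for the methoxy member and 19.0 kcal/mol for the 2-thienyl member: the methoxy member has the lower one, by 1.5 kcal/mol. With the change of medium the methoxy member's barrier moves by +1.8 kcal/mol and the 2-thienyl member's by +1.4 kcal/mol; the 2-thienyl member's barrier less the methoxy member's makes a gap of +1.9 kcal/mol before the change and of +1.5 kcal/mol after, a move of 0.4 kcal/mol. Taking the counted pairs of the class together, 533 pairs of 315 reactions, the median size of a barrier's move is 1.2 kcal/mol, that of a gap's move 0.5 kcal/mol; 0.9 kcal/mol or less holds for eight of ten gaps; 344 of the pairs have a gap that is called in the gas phase: in the conductor-like model of acetonitrile the order is kept in 308 of these, turned round in none and too close to call in 36; this pair is one of those counted. If a further pair of this class is in question, carry the gap over from the gas phase to the conductor-like model of acetonitrile unchanged and allow 0.9 kcal/mol, which covers eight cases of ten; against a gap's 0.5 kcal/mol, a barrier's own median move is 1.2 kcal/mol: twice as much or more; how true the continuum model is lies outside these numbers. This pair's gap moves by 0.4 kcal/mol, within the 0.9 kcal/mol that eight of ten keep; the order of the two holds, with the methoxy member the lower in the gas phase as in the conductor-like model of acetonitrile.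

How often such an estimate holds was counted on some computed cases of the class; for further cases it may hold less often.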